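In the reactant `CC(C)(C)C[S:5][O:1][CH2:3][C:9]#[C:6]C`, a neopentyl group sits on S5 and a methyl group on C6, and the product is drawn as `CC(C)(C)C[S@@:5]([C:6](C)=[C:9]=[CH2:3])=[O:1]`. As drawn, from left to right, this step is a [2,3]-sigmatropic rearrangement of a propargylic sulfenate to an allenyl sulfoxide. The reactant is an open chain: S5 is divalent, bound to the neopentyl carbon and to O1, and O1 is joined to the methylene carbon C3, which carries the alkyne carbons C9 and C6 in turn. In the product, S5 has three partners: the neopentyl carbon, O1 and C6. The allene runs from C6, which bears S5 and the methyl group, through C9 to C3, now a terminal methylene with its two hydrogens. The new bond is C6-S5, and it joins sulfur to the alkyne carbon at the far end of the chain from O1. The bond that is gone is C3-O1. C9-C3 is drawn single in the reactant and double in the product. C6-C9 is drawn triple in the reactant and double in the product. O1-S5 is drawn single in the reactant and double in the product, with O1 now terminal on sulfur. S5 is a stereocentre in the product, drawn with a defined configuration. Each reaction energy is taken between the reactant and the product, each at its lowest located minimum; both levels are run on one set of geometries, from B3LYP-D3(BJ)/def2-SVP; electronic energies in the gas phase are used throughout. The reaction energy of this step is 7.1 kcal/mol at B3LYP-D3(BJ)/def2-SVP, -1.1 kcal/mol at ωB97M-V/def2-TZVP, a shift of -8.2 kcal/mol; so the reaction energy changes sign with the level. Among the 89 steps counted for this class, the shift has a median of -7.8 kcal/mol, eight of ten from -9.2 kcal/mol to -6.7 kcal/mol; among those counted, this step lies inside that span. Given a further step of the class, take 7.8 kcal/mol off the value at B3LYP-D3(BJ)/def2-SVP, and the result estimates that step's reaction energy at ωB97M-V/def2-TZVP; 1.4 kcal/mol is the margin, that span's farthest reach from its median; it is the shift's spread that the margin measures: how near either level comes to the true value is another matter. Worked on this step, 7.1 kcal/mol less 7.8 kcal/mol makes -0.7 kcal/mol, against -1.1 kcal/mol at ωB97M-V/def2-TZVP, a gap of 0.4 kcal/mol, inside the margin.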